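Start with the groups around the reacting atoms in this drawing: `CO[C:7]1=[C:5](C)[C@H:2]2[CH:6]=[C:10](C(F)(F)F)[C@@H:8]1[C:3](=O)[O:9]2>>O=[C:3]=[O:9].CO[c:7]1[cH:8][c:10](C(F)(F)F)[cH:6][cH:2][c:5]1C`. The step drawn here, read from left to right, is a retro-Diels-Alder loss of carbon dioxide from the bicyclic adduct of a 2-pyrone and an alkyne. The adduct is built on a six-membered carbon ring, running C2, C5, C7, C8, C10, C6 and back to C2, and a two-atom lactone bridge spans it from C8 to C2. C8 and C2 each carry one hydrogen. C8 holds the carbonyl carbon C3, and C2 holds the bridge oxygen O9. Next to C8 stand C7, with a methoxy group, and C10, with a trifluoromethyl group. Next to C2 stand C5, with a methyl group, and C6, with one hydrogen. The ring has two carbon-carbon double bonds, C7-C5 and C10-C6. Two bonds break in this step, C8-C3 and C2-O9, and the bridge leaves as carbon dioxide, `O=[C:3]=[O:9]`, in which O9-C3 rises to a double bond. The other product is `CO[c:7]1[cH:8][c:10](C(F)(F)F)[cH:6][cH:2][c:5]1C`, with a new benzene ring. In it C8-C10, C8-C7, C6-C2 and C2-C5, drawn single in the adduct, gain double-bond character, while C10-C6 and C7-C5, drawn double in the adduct, are now bonds of the benzene ring. C8 and C2 are now ring carbons with a hydrogen as sole substituent. Gas phase, electronic energies, barriers from the reactant at its lowest located minimum; the geometries come from B3LYP-D3(BJ)/def2-SVP. This step's barrier reads 12.2 kcal/mol at B3LYP-D3(BJ)/def2-SVP and 16.4 kcal/mol at ωB97M-V/def2-TZVP, a move by +4.2 kcal/mol. Of its class 357 steps are computed alike: for them that move has a median of +4.8 kcal/mol, and eight of ten lie between +4.3 kcal/mol and +5.3 kcal/mol: this step lies under the lower end of that span. For a next step computed alike expect the barrier at ωB97M-V/def2-TZVP within 0.5 kcal/mol of its barrier at B3LYP-D3(BJ)/def2-SVP plus the class's median: of the steps counted, eight of ten or more bear that out. For this step the sum of 12.2 kcal/mol and the median is 17.0 kcal/mol; the barrier at ωB97M-V/def2-TZVP is 16.4 kcal/mol, 0.6 kcal/mol away, outside the allowance; without the median the distance is 4.2 kcal/mol. This step belongs to the 357 steps counted.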